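`C[C:7]#[N+:6][N-:1]c1ccccc1.c1csc([C:3]#[CH:5])c1>>C[c:7]1[n:6][n:1](-c2ccccc2)[c:3](-c2cccs2)[cH:5]1`

`C[C:7]#[N+:6][N-:1]c1ccccc1.COC[C:3]#[CH:5]>>COC[c:3]1[n:1](-c2ccccc2)[n:6][c:7](C)[cH:5]1`

The pair shown is made of two reactions of a single class: from left to right as drawn, a 1,3-dipolar cycloaddition of a nitrile imine to an alkyne each time.

The 2-thienyl member and the methoxymethyl member start from one and the same nitrile imine, `C[C:7]#[N+:6][N-:1]c1ccccc1`. In it, C7 carries a methyl group and is triple-bonded to N6, N6 bears the formal positive charge and is bonded to N1, and N1 bears the formal negative charge and a phenyl group. The second molecule on each left-hand side is a terminal alkyne with the triple bond C5-C3 and a hydrogen on C5: `[CH:5]#[C:3]c1cccs1` in the 2-thienyl member, `[CH:5]#[C:3]COC` in the methoxymethyl member. The right-hand side of each reaction is one neutral molecule, a pyrazole with a five-membered ring. This ring runs through C7, N6, N1, C3 and C5 and back to C7. Two bonds are new on the right-hand side, C7-C5 and N1-C3, the same two in both members. No bond of the left-hand side is gone entirely: C7-N6 and C5-C3, drawn as triple bonds on the left-hand side, stand as ring bonds on the right-hand side. The formal charges on N6 and N1 are gone. The one group changed is the substituent on C3, an atom whose bonds change, and it sits on C3 on both sides. On the right-hand side, C3 is the ring carbon next to N1. The 2-thienyl group is joined to C3 through a ring carbon next to its sulfur atom. The methoxymethyl group is joined to C3 through its methylene carbon, with the oxygen atom beyond that carbon.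

The reaction energies compared are electronic ones, for the gas phase; two reaction energies within 1.0 kcal/mol of each other are too close to call; otherwise the more negative one is named as the lower; at neither level is a structure relaxed again: reactants and products stand as optimised at B3LYP-D3(BJ)/def2-SVP; one definition serves both members: right-hand side less left-hand side, taken between the separate, relaxed molecules of the two sides.

At B3LYP-D3(BJ)/def2-SVP the 2-thienyl member shows a reaction energy of -104.9 kcal/mol, the methoxymethyl member one of -109.7 kcal/mol, so that the methoxymethyl member lies 4.8 kcal/mol lower.

The 2-thienyl member's reaction energy at ωB97M-V/def2-TZVP amounts to -108.4 kcal/mol, the methoxymethyl member's to -111.0 kcal/mol; the methoxymethyl member's reaction energy is the lower of the two, by 2.6 kcal/mol.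

On paper, the methoxymethyl member's reaction forwards and the 2-thienyl member's backwards add up to an exchange, whose energy is the methoxymethyl member's reaction energy less the 2-thienyl member's.

Between B3LYP-D3(BJ)/def2-SVP and ωB97M-V/def2-TZVP the shifts in reaction energy are -3.5 kcal/mol for the 2-thienyl member, -1.3 kcal/mol for the methoxymethyl member; the difference reads -4.8 kcal/mol at B3LYP-D3(BJ)/def2-SVP and -2.6 kcal/mol at ωB97M-V/def2-TZVP and so changes by 2.2 kcal/mol.

Within the class (114 counted pairs from 136 reactions), one reaction energy shifts by 2.5 kcal/mol and a pair's difference by 0.4 kcal/mol (median sizes); in eight pairs out of ten the difference changes by 1.1 kcal/mol at most; of 87 pairs with a lower member at B3LYP-D3(BJ)/def2-SVP, that member is still the lower at ωB97M-V/def2-TZVP in 83, the other one in none, and the call is too close in 4; that count includes this pair.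

If a further pair from the class is to be judged, take the difference at ωB97M-V/def2-TZVP to be its value at B3LYP-D3(BJ)/def2-SVP: within 1.1 kcal/mol of that value eight times out of ten; of the 87 ranked pairs the ranking survives in 83; single reaction energies are shifted at least twice as much, 2.5 kcal/mol against 0.4 kcal/mol in the median; whether either level is right in itself, these counts do not say.

This pair: a change of 2.2 kcal/mol in the difference, outside the 1.1 kcal/mol that covers eight pairs in ten; at B3LYP-D3(BJ)/def2-SVP as at ωB97M-V/def2-TZVP, the lower reaction energy belongs to the methoxymethyl member.

How often such an estimate holds was counted on some computed cases of the class; for further cases it may hold less often.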